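How high is the barrier for the amide link of this molecule to turn? The answer starts at the drawing: `C[C@@H](NC(=O)Nc1cc(C#N)[c:4]([NH:7][C:6](=[O:1])[c:3]2c(F)ccc[cH:5]2)[cH:2]c1)c1ccc(F)cc1`. The moving part is C6-N7, the bond between the carbonyl carbon C6 and N7. C6 also carries, through C3, a benzene ring with fluorine on a ring atom beside C3. N7 carries H7 and, through C4, a second benzene ring with a cyano group beside C4. The motion is a turn about the carbon-nitrogen bond of an N-aryl amide. Opposite C4 on that ring sits a urea arm, which ends in a fluorophenyl ethyl group. The source of both geometries and energies is a neural network potential named OrbMol v2.

A blind forecast had a note on the starting form, the drawing and the kind of step to work from, and no number. The forecaster read H7 on the side of O1 as the mark of the less favoured cis amide, with the cyano-bearing ring tucked against the fluorobenzoyl ring. The end was taken as the ordinary trans amide, with C4 beside O1 and H7 opposite it, and the step was judged to run downhill. The forecaster reasoned that the end form relieved the face-to-face crowding of the rings, let the ortho hydrogen at C2 or C5 approach O1 while the anilide ring stayed nearly coplanar, and let H7 reach the ortho fluorine of the benzoyl ring in a weak contact, which together seemed to place the end somewhat further down than in a plain anilide. The climb was traced to breaking the overlap of the nitrogen lone pair with the carbonyl, and that cost looked reduced, as the electron-poor ring with its ortho cyano group already drew on the pair, the benzoyl ring could conjugate with the carbonyl once the nitrogen twisted away, and the strained cis start shortened the climb further. At the transition state the forecaster pictured the nitrogen pyramidalising and losing conjugation, with C6-N7 stretching to a near single-bond length.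

The calculation begins with the geometry along the path. In the first minimum H7 stands on the side of O1, and in the second minimum C4 does. In the first minimum the torsion O1-C6-N7-H7 is about 10°, at the transition state 69°, in the second minimum about 180°. In the first minimum the torsion O1-C6-N7-C4 is about -170°, at the transition state -67°, in the second minimum about 0°. At the transition state H7 and C4 straddle the carbonyl plane and lean toward O1. C6-N7 goes from 1.37 Å through 1.44 Å in the transition state to 1.37 Å. The total of the bond angles around N7 goes from 360° in the first minimum to about 345° in the transition structure and to 360° in the second minimum. Only one of the two ways over the top was followed. A turn about C4-N7 comes with the motion; the tilt about C4-N7, counted from flat, is about 40° in the first minimum, about 30° in the transition state and about 10° in the second minimum. C6-C3 turns as well on the way; the twist about C6-C3 (zero when flat) is about 45° in the first minimum, about 25° in the transition structure and about 15° in the second minimum.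

The measure is gas-phase electronic energy, from the starting form, where nothing else is named. The path crosses a saddle point 12.9 kcal/mol above the start in electronic energy. The path began from a single initial conformer. Thermal corrections give 12.5 kcal/mol as the free energy of activation at 298 K and one atmosphere (Grimme's treatment of low modes). The second minimum faces a return barrier of 17.7 kcal/mol in electronic energy. Counted from the start, the final form is 4.8 kcal/mol lower in electronic energy. In free energy at 298 K the end lies at -4.5 kcal/mol against the start. OrbMol v2 imitates ωB97M-V/def2-TZVPD.

The verdicts on the forecast follow. For the barrier in electronic energy the forecast came to 12.0 kcal/mol, 0.9 kcal/mol too low. The forecast of -5.5 kcal/mol for the end minus the start in electronic energy proved 0.7 kcal/mol too low. For the axis at the saddle point the forecast was 1.43 Å, 0.01 Å too short.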